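Let us start with what stands on the two rings, `[O:5]=[C:2]1[CH2:4][C:8](c2ncco2)=[C:1](C(F)(F)F)[CH2:6]1` and `[O:5]=[C:2]1[CH2:4][C:8](c2cc(F)cc(F)c2)=[C:1](C(F)(F)F)[CH2:6]1`. Each is a five-membered ring with a carbonyl carbon, C2, flanked by two methylene carbons, C4 and C6. The ring double bond runs between C1 and C8. The trifluoromethyl group sits on C1 in both, and the one change is the group on C8: oxazol-2-yl in one member, 3,5-difluorophenyl in the other. Two bonds must break, C4-C2 and C6-C2, and C2 leaves with O5 as carbon monoxide. C2-O5 rises to a triple bond, C4-C8 and C1-C6 rise to double bonds, and C8-C1 drops to a single bond, which leaves a diene. The changed group stands next to C4, one of the two carbons that lose their bond to C2.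

The forecaster reasoned that a group accepting electron density from the growing diene should lower the barrier. It judged that the remote fluorines of the 3,5-difluorophenyl ring would add little pi-acceptor character. It thought the neighbouring trifluoromethyl group would push that six-membered ring somewhat out of plane. The forecaster argued that the smaller oxazol-2-yl ring would stay coplanar more easily and would act as a genuine pi-acceptor through the carbon between its nitrogen and oxygen. The forecaster expected the oxazol-2-yl member to have the lower barrier, and it guessed a figure for the gap.

Now the barriers. Barriers are counted from the reactant at its lowest located minimum; unless something else is named they are given in electronic energy, in the gas phase, at ωB97M-V/def2-TZVP//B3LYP-D3(BJ)/def2-SVP. The blind forecast that the oxazol-2-yl member would have the lower barrier does not hold: the barrier in electronic energy above the reactant at its lowest located minimum at ωB97M-V/def2-TZVP//B3LYP-D3(BJ)/def2-SVP in the gas phase for the oxazol-2-yl member, 57.1 kcal/mol, is higher than that for the 3,5-difluorophenyl member, 55.9 kcal/mol. The blind forecast of 1.5 kcal/mol for the gap by which the oxazol-2-yl member would lie below the other, both barriers taken in electronic energy above the reactant at its lowest located minimum at ωB97M-V/def2-TZVP//B3LYP-D3(BJ)/def2-SVP in the gas phase, came out 2.7 kcal/mol too large. Read from one member to the other, the barrier in electronic energy above the reactant at its lowest located minimum at ωB97M-V/def2-TZVP//B3LYP-D3(BJ)/def2-SVP in the gas phase of the oxazol-2-yl member lies 1.2 kcal/mol above that of the 3,5-difluorophenyl member.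

At the saddle points we look at C4-C2, which starts at the methylene carbon bonded to C8, and then at C6-C2. The bond orders are of Wiberg's kind, in the IAO basis, at B3LYP-D3(BJ)/def2-SVP. The two members are about the same in the mean share of their change in bond order that the two breaking bonds have made, the share of its change in bond order that C4-C2 has made and the share of its change in bond order that C6-C2 has made, all at the transition state. C4-C2 and C6-C2 are about equally far along at the transition state of the 3,5-difluorophenyl member. How evenly do the bonds move? We write up a synchronicity of 1.00 at the transition state of the 3,5-difluorophenyl member beside a synchronicity of 0.95 at the transition state of the oxazol-2-yl member. And where on the path do these saddle points stand? The transition state is central in both members.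

Now the far end of the step, with the diene and carbon monoxide apart. The reaction energy in electronic energy between the separate, relaxed molecules of the two sides at ωB97M-V/def2-TZVP//B3LYP-D3(BJ)/def2-SVP in the gas phase for the oxazol-2-yl member, 27.4 kcal/mol, is higher than that for the 3,5-difluorophenyl member, 25.3 kcal/mol.

The board ends with the geometry's own barriers: the barrier in electronic energy above the reactant at its lowest located minimum at B3LYP-D3(BJ)/def2-SVP in the gas phase for the oxazol-2-yl member, 56.0 kcal/mol, is higher than that for the 3,5-difluorophenyl member, 54.9 kcal/mol.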